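Bonds to break in `C[N:5](C)[C@:6]1(CC2CCC2)[N:8]=[N:7]1>>C[N:5](C)[C:6]CC1CCC1.[N:8]#[N:7]`: C6-N8 and C6-N7.

The step drawn here, read from left to right, is a loss of dinitrogen from a diazirine to a carbene.

Nothing new has to be made between atoms that are unbonded in the reactant: every pair of atoms bonded in the products is already bonded there. The reactant is one molecule with two rings. One is the three-membered diazirine ring, and the other is a four-membered all-carbon ring, a cyclobutane. The diazirine ring is made of C6, N7 and N8. N7 and N8 are joined by a double bond, and each of them has one further bond, to C6. Neither nitrogen carries a hydrogen or any substituent. C6 is the saturated ring carbon and has four bonds: C6-N7, C6-N8, N5-C6 and one to a methylene carbon. That methylene links C6 to the cyclobutane ring, so the side chain on C6 is a cyclobutylmethyl group. N5 is the nitrogen of a dimethylamino group, bonded to two methyl groups and to C6. The molecule is neutral, with no formal charges drawn.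

C6-N8 breaks and C6-N7 breaks in the same step, so one molecule gives two, and the diazirine ring is gone. N8-N7 rises to a triple bond, and that pair of atoms leaves as dinitrogen, carrying nothing else. N5-C6 is drawn as a single bond on both sides of the arrow. The methyl groups, the methylene link and the cyclobutane ring are drawn alike on both sides. C6 is now a carbene carbon bearing two bonds, one to N5 and one to the methylene carbon.

B3LYP-D3(BJ)/def2-SVP, gas phase, for energies, geometries and harmonic frequencies alike; in this class one molecule passes through the saddle point, and both barriers count from the reactant at its lowest located minimum. Added here is the change in zero-point energy, the energy that a molecule's vibrations keep even at absolute zero. The barrier goes from 17.2 kcal/mol in electronic energy to 15.5 kcal/mol with zero-point energy: by -1.7 kcal/mol. 53 reactions counted for the class: a median correction of -2.0 kcal/mol, four in five between -2.4 kcal/mol and -1.7 kcal/mol. For a further reaction of the class: its electronic barrier less 2.0 kcal/mol, margin 0.4 kcal/mol: enough in at least four of five counted reactions. 17.2 kcal/mol less 2.0 kcal/mol leaves 15.2 kcal/mol; computed: 15.5 kcal/mol; the gap, 0.3 kcal/mol, lies inside the margin.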